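Question: in `C/[CH:6]=[N+:3](/C)[CH2-:1].C[CH3:2]>>C[CH2:6][N:3](C)[CH2:1][CH2:2]C`, which bonds are made and broken, and what barrier does the step have?

A class here gathers steps in which the same bonds change; in this step a carbon-carbon bond forms, a carbon-hydrogen bond forms, a carbon-hydrogen bond breaks and a carbon-nitrogen double bond becomes a single bond; its fellow members are steps that start from two molecules, from a public data set, recomputed here. Of a structure only the changing bonds, and which of them have an atom in common, decide on membership; 10 non-hydrogen atoms is the largest member's size.

Two bonds have to be made, C1-C2 and C6-H2, and one has to be broken, C2-H2. One reactant, `[CH2-:1]/[N+:3](C)=[CH:6]\C`, is a neutral molecule with two formal charges: N3 carries the positive charge, and C1, a methylene end bound to N3, carries the negative charge. N3 also bears a methyl group and is double-bonded to C6, which bears one hydrogen and a methyl group. The partner is ethane, `C[CH3:2]`, in which C2 bears H2, two other hydrogens and a methyl group. C6-N3 drops to a single bond. At the saddle point the reacting atoms C1, C2, H2, C6 and N3 form a ring of five atoms. The product, `C[CH2:2][CH2:1][N:3](C)[CH2:6]C`, is a neutral tertiary amine with no formal charge on N3 or C1. C6 now bears two hydrogens, one of them the former H2, and C1 and C2 are two linked methylene groups, the chain from N3 ending in the methyl group of ethane.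

Counted from the separated molecules: electronic energies, gas phase, geometries from B3LYP-D3(BJ)/def2-SVP throughout. This step's barrier is 40.3 kcal/mol at M06-2X/def2-TZVP and 39.1 kcal/mol at ωB97M-V/def2-TZVP: it moves by -1.2 kcal/mol. Of its class 78 steps are computed alike: for them that move has a median of -1.2 kcal/mol, and eight of ten lie between -1.8 kcal/mol and -0.5 kcal/mol: this step lies inside that span. For a next step of this class computed alike, add the class's median to its barrier at M06-2X/def2-TZVP and allow 0.7 kcal/mol either way for the barrier at ωB97M-V/def2-TZVP: eight of ten or more of the counted steps lay inside. Left as it stands, this step's 40.3 kcal/mol at M06-2X/def2-TZVP lies 1.2 kcal/mol from its barrier at ωB97M-V/def2-TZVP; adding the median gives 39.1 kcal/mol and leaves 0.0 kcal/mol: within the allowance. The 78 steps counted include this step.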